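`CO[C-:1]([CH:2]=[CH2:7])[N+:8]#[C:5]C>>CO[C:1]1=[CH:2][CH2:7][C:5](C)=[N:8]1`

`C[C:5]#[N+:8][C-:1](c1ccc(Cl)cc1)[CH:2]=[CH2:7]>>C[C:5]1=[N:8][C:1](c2ccc(Cl)cc2)=[CH:2][CH2:7]1`

The two reactions drawn here belong to one class: read from left to right, each is a 1,5-electrocyclisation of a C-vinyl nitrile ylide.

One thing differs between the two structures: the group on C1, a methoxy group in the methoxy member and a 4-chlorophenyl group in the 4-chlorophenyl member. Each reactant is an open chain. C1 carries the formal negative charge and holds a vinyl unit, with C2 double-bonded to the terminal methylene carbon C7. C1 is also bonded to N8, which carries the formal positive charge and is triple-bonded to C5, and C5 bears a methyl group. For both reactions the chain closes through its two ends: C5-C7 forms, and no bond breaks as drawn. C2-C7 drops to a single bond and C1-C2 rises to a double bond. C1, the atom with the changed group, is neither end of the new bond; C2 stands between it and C7, and N8 stands between it and C5. Each member's product is a five-membered ring holding one nitrogen. In that ring N8 is double-bonded to C5, and C7 is a methylene carbon.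

The zero of both barriers is the reactant at its lowest located minimum; gaps of 1.0 kcal/mol or less are left uncalled; the barriers are given at B3LYP-D3(BJ)/def2-SVP, in the gas phase, all of them; both kinds of energy rest on the geometries computed at B3LYP-D3(BJ)/def2-SVP, and the harmonic frequencies are computed there too; the zero-point-corrected energy is the electronic energy plus the zero-point energy of the harmonic vibrations.

The methoxy member's barrier stands at 10.1 kcal/mol and the 4-chlorophenyl member's at 11.4 kcal/mol in electronic energy; between the two lies a gap of 1.3 kcal/mol, the methoxy member being the lower.

In the zero-point-corrected energy the calculation gives 9.8 kcal/mol for the methoxy member and 10.9 kcal/mol for the 4-chlorophenyl member: the two lie 1.1 kcal/mol apart, and the methoxy member has the lower barrier.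

From electronic energy to the zero-point-corrected energy the methoxy member's barrier moves by -0.3 kcal/mol and the 4-chlorophenyl member's by -0.5 kcal/mol; the gap between the two, counted as the 4-chlorophenyl member's barrier less the methoxy member's, changes from +1.3 kcal/mol to +1.1 kcal/mol, by 0.2 kcal/mol.

For the 112 pairs counted in this class, which 98 reactions make up, a single barrier moves by a median of 0.4 kcal/mol, the gap of a pair by a median of 0.1 kcal/mol, signs left aside; eight of ten gaps stay within 0.3 kcal/mol; where the gap is called in electronic energy, in 57 pairs, the order holds in the zero-point-corrected energy in 54, turns in none and is too close to call in 3; this pair is among those counted.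

If a further pair of this class is in question, the gap in the zero-point-corrected energy is estimated as the gap in electronic energy, plus or minus 0.3 kcal/mol in eight cases of ten; the barriers themselves move at least twice as far: 0.4 kcal/mol in the median against 0.1 kcal/mol; these numbers are on the change of the kind of energy alone, not on how true the harmonic treatment is.

Here the gap moves by 0.2 kcal/mol, which is within the allowance of 0.3 kcal/mol; the pair's order holds: the methoxy member has the lower barrier in electronic energy and in the zero-point-corrected energy.

How often such an estimate holds was counted on some computed cases of the class; for further cases it may hold less often.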